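`C/[N+:4]([O-:8])=[CH:2]/c1cccc(Cl)c1.c1cc([C:7]#[CH:5])co1`

A single group separates the two reactions, and it sits on C7 of the alkyne: a 3-furyl group in one member, a cyanomethyl group in the other. The 3-furyl member runs as `C/[N+:4]([O-:8])=[CH:2]/c1cccc(Cl)c1.c1cc([C:7]#[CH:5])co1>>C[N:4]1[O:8][CH:5]=[C:7](c2ccoc2)[C@H:2]1c1cccc(Cl)c1`, and the cyanomethyl member runs as `C/[N+:4]([O-:8])=[CH:2]/c1cccc(Cl)c1.N#CC[C:7]#[CH:5]>>C[N:4]1[O:8][CH:5]=[C:7](CC#N)[C@H:2]1c1cccc(Cl)c1`. The nitrone `C/[N+:4]([O-:8])=[CH:2]/c1cccc(Cl)c1` is the same in both. Its carbon C2 bonds to C7, and its oxygen O8 bonds to C5, the alkyne carbon that carries hydrogen. Two bonds form, C2-C7 and O8-C5, and the atoms C2, N4, O8, C5 and C7 close a ring of five atoms. C2-N4 drops to a single bond, and C7-C5 ends as the double bond of the new ring. The varied group therefore stands directly on an atom that gains a bond, while C5, the other alkyne carbon, carries only hydrogen. The furan ring and the cyano group pass unchanged into the product.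

What does exchanging this group do to the barrier? How long are the two new bonds at the transition state, and how evenly do they grow?

What follows is electronic energy at ωB97M-V/def2-TZVP on geometries from B3LYP-D3(BJ)/def2-SVP in the gas phase, with each barrier counted from the separated molecules, wherever nothing else is named. For the barrier itself, from the 3-furyl member to the cyanomethyl member the barrier in electronic energy above the separated molecules at ωB97M-V/def2-TZVP//B3LYP-D3(BJ)/def2-SVP in the gas phase goes down by 2.8 kcal/mol, from 15.0 kcal/mol to 12.2 kcal/mol.

The bond to ask about next is the one that ends on the carbon carrying the group, C2-C7. In the optimised saddle points, C2-C7 at the transition state of the 3-furyl member, 2.32 Å, is longer than that bond at the transition state of the cyanomethyl member, 2.24 Å. The second new bond ends on C5, the neighbour of C7. For this bond, O8-C5 at the transition state of the 3-furyl member, 1.92 Å, is shorter than that bond at the transition state of the cyanomethyl member, 2.00 Å.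

How far have the two bonds come in terms of bond order? Bond orders are Wiberg bond orders in the IAO basis, at B3LYP-D3(BJ)/def2-SVP. The mean share of their change in bond order that the two forming bonds have made at the transition state of the 3-furyl member, 34%, and that at the transition state of the cyanomethyl member, 33%, are about the same. How evenly is this change shared between the two bonds? The synchronicity at the transition state of the cyanomethyl member, 0.96, is larger than that at the transition state of the 3-furyl member, 0.83. Bond by bond, O8-C5 and C2-C7 are about equally far along at the transition state of the cyanomethyl member. Along the path as a whole, the transition state is early in both members.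

Both products carry the ring of five atoms closed through C2-C7 and O8-C5, and they differ in the group on C7 alone. Where does each step end? Here the calculation has the reaction energy in electronic energy between the separate, relaxed molecules of the two sides at ωB97M-V/def2-TZVP//B3LYP-D3(BJ)/def2-SVP in the gas phase for the 3-furyl member, -47.3 kcal/mol, is higher than that for the cyanomethyl member, -50.5 kcal/mol. It also holds a second pair of barriers: the barrier in electronic energy above the separated molecules at B3LYP-D3(BJ)/def2-SVP in the gas phase for the 3-furyl member, 10.5 kcal/mol, is higher than that for the cyanomethyl member, 7.9 kcal/mol.

Does the C2-C7 distance at the transition state go along with the barrier in this pair?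

In this pair the lower barrier in electronic energy above the separated molecules at ωB97M-V/def2-TZVP//B3LYP-D3(BJ)/def2-SVP in the gas phase goes with the shorter C2-C7 distance at the transition state.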